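A: Start with the reactant as drawn, `O=[CH:2][O:3]N[C:9](=O)[NH2:1]`. C2 is a formyl carbon: it carries a hydrogen and a carbonyl oxygen, and it is tied through O3 to a nitrogen. That nitrogen is bonded to C9, a carbonyl carbon whose other neighbour is the amino nitrogen N1.

B: And the products?

A: `O=[C:9]1N[O:3]1` and `[NH2:1][CH:2]=O`. Two bonds are made and two are given up. N1-C2 forms and C9-O3 forms. C2-O3 breaks and C9-N1 breaks. The four reacting atoms N1, C2, O3 and C9 make up a ring of four atoms at the transition state. O3 and C9 both sit on the same nitrogen, so the new link between them closes a ring of three atoms.

B: What would one say from the drawing alone, with no number at hand?

A: The forecaster reasoned that N1 would attack the formyl carbon and push electron density onto the formyl oxygen. It reasoned that this should weaken the link from C2 to O3, so that its cleavage would run ahead of the other changes. The forecaster thought that O3 would become nucleophilic enough for C9 only once it had largely detached. The forecaster pictured an addition phase followed by a closure phase, and it expected a path in two stages.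

B: And the position of the saddle point?

A: The forecaster judged that the small ring with its weak nitrogen-oxygen bond should make the step costly, and it expected a late transition state. The forecaster argued that the saddle point would already carry much of the cost of the new ring and of the broken acyl-oxygen bond, so it expected a very high barrier.

B: Then conventions before we walk the path.

A: On energies, unless something else is named, an energy here is an electronic energy at B3LYP-D3(BJ)/def2-SVP in the gas phase, and a barrier is counted from the minimum at the reactant end of the path. On bonding, bond orders are Wiberg bond orders in the IAO basis and charges are IAO charges.

B: Where does the top lie, and how do the four bonds stand there?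

A: The calculation gives that at 60% of the stretch of the path in which the bonds change the electronic energy at B3LYP-D3(BJ)/def2-SVP in the gas phase is 71.5 kcal/mol above the minimum at the reactant end of the path, with N1-C2 at 1.53 Å (bond order 0.82), C9-O3 at 1.70 Å (0.46), C2-O3 at 2.11 Å (0.23), C9-N1 at 1.60 Å (0.71).

B: So that point is the saddle. How high is the climb as a barrier, and does a second level move it?

A: The calculation gives a barrier of 71.5 kcal/mol in electronic energy above the minimum at the reactant end of the path at B3LYP-D3(BJ)/def2-SVP in the gas phase. On the same geometries it gives a barrier of 68.8 kcal/mol in electronic energy above the minimum at the reactant end of the path at ωB97M-V/def2-TZVP//B3LYP-D3(BJ)/def2-SVP in the gas phase.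

B: And against the estimate made from the drawing?

A: On the height, the blind forecast of 52.0 kcal/mol for the barrier in electronic energy above the minimum at the reactant end of the path at B3LYP-D3(BJ)/def2-SVP in the gas phase came out 19.5 kcal/mol too low.

B: Now the two bonds at O3. Which of them moves when?

A: On the sequence, the blind forecast that C2-O3 would change before C9-O3 along the path holds: along the path C2-O3 changes before C9-O3. The two bonds at N1 can be asked about in the same way: along the path N1-C2 changes before C9-N1.

B: Does that sequence split the path into separate phases?

A: On the shape, the blind forecast that the path would run in two stages does not hold: the path runs in one stage.

B: And the position of the saddle point among the bond changes?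

A: On that, the forecast that the transition state would be late does not hold: judged by how far the bond changes have come, the transition state is central.

B: Finish at the product end. What is there to look at?

A: The three-membered ring and the formamide fragment, where the calculation gives that at 98% of the stretch of the path in which the bonds change the electronic energy at B3LYP-D3(BJ)/def2-SVP in the gas phase is 50.7 kcal/mol above the minimum at the reactant end of the path, with N1-C2 at 1.38 Å (bond order 1.14), C9-O3 at 1.33 Å (1.00), C2-O3 at 2.57 Å (0.01), C9-N1 at 2.23 Å (0.11).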